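Start from the drawings. The diene `CC[C:4]1=[CH:2][CH:9]=[CH:3]C1` is a five-membered ring with an ethyl group on C4, one end of the diene. The other end, C3, carries a hydrogen, and a ring methylene links C3 back to C4. The double bonds are drawn at C4-C2 and C9-C3, with C2-C9 single between them. The partner `N#C/[CH:1]=[CH:7]\C#N` is an alkene, C1 and C7, and each of these two carbons bears one cyano group, the two groups cis. A cyano group therefore sits directly on each alkene carbon that reacts, and the ethyl group sits on the diene carbon that meets C1.

What has to change? Two bonds form, and the rest is reshuffling. C4-C1 forms and C3-C7 forms. C1-C7 drops to a single bond, C4-C2 drops to a single bond, C9-C3 drops to a single bond, and C2-C9 rises to a double bond. In the product C4 and C3 are joined in three ways: through the methylene, through C2 and C9, and through C1 and C7.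

That list of bonds is the same on both paths. The fork is one of name, endo or exo. Written out with labels, the endo path is `CC[C:4]1=[CH:2][CH:9]=[CH:3]C1.N#C/[CH:1]=[CH:7]\C#N>>CC[C@:4]12C[C@H:3]([CH:9]=[CH:2]1)[C@H:7](C#N)[C@@H:1]2C#N` and the exo path is `CC[C:4]1=[CH:2][CH:9]=[CH:3]C1.N#C/[CH:1]=[CH:7]\C#N>>CC[C@@:4]12C[C@@H:3]([CH:9]=[CH:2]1)[C@H:7](C#N)[C@@H:1]2C#N`. On both, the reacting atoms form a ring of six atoms at the transition state.

The forecaster reasoned that the attraction between the cyano pi systems and the diene would be weak. The forecaster judged that the ethyl group would do next to nothing to tell the two paths apart. The forecaster expected that the endo path would have the lower barrier, owing to that residual attraction.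

Energies come in here: barriers are counted from the separated molecules; unless something else is named they are given in electronic energy, in the gas phase, at ωB97M-V/def2-TZVP//B3LYP-D3(BJ)/def2-SVP. The blind forecast that the endo path would have the lower barrier does not hold: the barrier in electronic energy above the separated molecules at ωB97M-V/def2-TZVP//B3LYP-D3(BJ)/def2-SVP in the gas phase on the exo path, 8.9 kcal/mol, and that on the endo path, 8.8 kcal/mol, are about the same.

How far have the forming bonds come at each saddle point? By bond order is meant the Wiberg bond order in the IAO basis, at B3LYP-D3(BJ)/def2-SVP. Endo first: C4-C1 at the endo transition state, 2.25 Å, is longer than C3-C7, 2.18 Å. In terms of progress, C3-C7 and C4-C1 are about equally far along at the endo transition state. On the exo side the optimised structure has 2.30 Å for C4-C1 and 2.13 Å for C3-C7 at the exo transition state.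

Back to the two barriers, side by side: the barrier in electronic energy above the separated molecules at ωB97M-V/def2-TZVP//B3LYP-D3(BJ)/def2-SVP in the gas phase of the endo path and that of the exo path lie 0.1 kcal/mol apart, which counts as about the same. The endo path and the exo path lie too close to name a winner.

Where do the two transition states differ? Bond by bond, C4-C1 at the endo transition state, 2.25 Å, is shorter than that bond at the exo transition state, 2.30 Å, and C3-C7 at the endo transition state, 2.18 Å, is longer than that bond at the exo transition state, 2.13 Å. As for their place on the path, the transition state is early in both paths. The two paths are about the same in the mean share of their change in bond order that the two forming bonds have made and the synchronicity, all at the transition state.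

What about the reaction as a whole? At the product side, the reaction energy in electronic energy between the separate, relaxed molecules of the two sides at ωB97M-V/def2-TZVP//B3LYP-D3(BJ)/def2-SVP in the gas phase on the exo path, -33.0 kcal/mol, and that on the endo path, -33.3 kcal/mol, are about the same.

One more pair of barriers closes these notes: the barrier in electronic energy above the separated molecules at B3LYP-D3(BJ)/def2-SVP in the gas phase on the exo path, 4.2 kcal/mol, and that on the endo path, 4.4 kcal/mol, are about the same.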